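`C=[C:3]=[N:7]C.O=[C:1](O)[OH:5]`

Four atoms make up the ring in which everything happens: C1, O5, C3 and N7. Two of them, C3 and N7, belong to `C=[C:3]=[N:7]C`, where they are joined by a double bond and where C3 also carries a double bond to a terminal methylene carbon. The other two, C1 and O5, belong to `O=[C:1](O)[OH:5]`, where O5 is the oxygen of one hydroxyl group on the carbonyl carbon C1.

The product is `C=[C:3]([N:7](C)[C:1](=O)O)[OH:5]`. Reading it against the two partners shows what has to happen. N7-C1 forms, and the nitrogen then bears the methyl group, the carboxyl carbon and C3. C3-O5 forms, which places the hydroxyl group on C3. C1-O5 breaks. The hydroxyl group keeps its hydrogen throughout and moves as a whole from C1 to C3. N7-C3 drops to a single bond, while the methylene double bond at C3 stays as drawn.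

Three questions are open. How high is the barrier of this four-membered ring? Where on the path does the transition state lie? And does the hydroxyl oxygen let go of C1 while it binds to C3, or one after the other?

Two conventions are needed for what comes next. For the energies, barriers are counted from the complex of the two partners; unless something else is named they are given in electronic energy, in the gas phase, at B3LYP-D3(BJ)/def2-SVP. For the bonds, the charges are IAO charges and the bond orders are of Wiberg's kind, in the IAO basis.

The walk starts near the reactant end, with a look at all three changing bonds of the ring and at the price paid there. The calculation gives that at 24% of the stretch of the path in which the bonds change the electronic energy at B3LYP-D3(BJ)/def2-SVP in the gas phase is 44.0 kcal/mol above the complex of the two partners, with N7-C1 at 1.75 Å (bond order 0.45), C3-O5 at 2.12 Å (0.12), C1-O5 at 1.48 Å (0.82).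

Where is the top? According to the calculation, the transition state lies at 35% of the stretch of the path in which the bonds change. The height found there is a barrier of 50.6 kcal/mol in electronic energy above the complex of the two partners at B3LYP-D3(BJ)/def2-SVP in the gas phase. A second treatment on the same geometries gives a barrier of 52.2 kcal/mol in electronic energy above the complex of the two partners at ωB97M-V/def2-TZVP//B3LYP-D3(BJ)/def2-SVP in the gas phase.

What does the ring look like at the top? The two new bonds are the ones to set side by side, and the calculation finds that at the transition state, C3-O5 is less advanced than N7-C1.

Beyond the top, the thing to watch is the hydroxyl oxygen, which stands between its old carbon and its new one, and the nitrogen's bond to the carboxyl carbon. In the calculation, at 50% of the stretch of the path in which the bonds change the electronic energy at B3LYP-D3(BJ)/def2-SVP in the gas phase is 37.1 kcal/mol above the complex of the two partners, with N7-C1 at 1.53 Å (bond order 0.81), C3-O5 at 1.67 Å (0.73), C1-O5 at 1.76 Å (0.37).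

That leaves the question of the oxygen's two bonds, the one it gives up and the one it takes on. Does O5 pass through a stretch in which it is held by neither carbon, or by both? The calculation settles the sequence: along the path C1-O5 and C3-O5 change together.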